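We start with the rings: a piperidine, a benzene ring that carries a phthalimide through its nitrogen, and a terminal phenyl, all joined by chains. `C(O[CH2:2][C@H:5]1[CH2:1][N:4]([CH2:6][CH2:7][CH2:3]1)[CH2:8]CCc1ccccc1)(c1ccccc1N1C(c2ccccc2C1=O)=O)=O` On the board, the piperidine is the ring C5-C1-N4-C6-C7-C3. C5 is a stereocentre with a fixed configuration, and it carries C2, a methylene whose oxygen leads through the ester to the benzene ring. The phthalimide sits on the ring carbon beside the one bearing the ester carbonyl, and its two carbonyls flank its nitrogen. N4 carries C8, the start of a propyl chain ending in phenyl. C1 alone stands between C5 and N4, and these are the two substituted atoms of the piperidine. The step is a piperidine ring moving out of its chair. The folding happens in the ring atoms, and the ester arm and the propyl arm ride along on C5 and N4. The neural network potential OrbMol v2 yielded both geometries and energies. We now put our questions on the board. Which chair do we begin in, with C2 and C8 sitting where? Which shapes bound the step? Does N4 stay pyramidal on the way? How deep is the ring pucker at each point? The chair is the one in which C2 on C5 is equatorial and C8 on N4 is equatorial. A chair lies at the start and a twist-boat at the end. The total of the bond angles around N4 reads 332° in the transition state, against about 335° in the chair and about 335° in the twist-boat. At the transition state the total pucker of the ring comes to 0.59 Å; it is 0.57 Å in the chair and 0.77 Å in the twist-boat. And what does the climb cost? Gas-phase electronic energy is meant, counted from the starting form. We write up a barrier of 11.5 kcal/mol. The path was followed from one starting conformer. The step ends 7.4 kcal/mol above its start. The potential stands in for ωB97M-V in def2-TZVPD. The board then carries 4.1 kcal/mol for the reverse step. This is the first leg of a ring inversion; the way on to the other chair was not computed.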